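Let us put both reactions on the board and read the drawings. The methyl member is `[H]/[N:2]=[C:6](\C)N.C[CH:7](C)[CH2:1]N>>C[C:7](C)=[CH:1]N.C[CH:6](N)[NH2:2]`, and the hydrogen member is `[H]/[N:2]=[CH:6]/N.C[CH:7](C)[CH2:1]N>>C[C:7](C)=[CH:1]N.N[CH2:6][NH2:2]`. The amine `C[CH:7](C)[CH2:1]N` is common to both. It carries H1 on C1, the carbon that also bears the amino group, and H7 on C7, the carbon with two methyl groups. The other reactant has the N2-C6 double bond, with an amino group on C6. Between reactants and products, C6-H1 forms and N2-H7 forms, while H1-C1 breaks and H7-C7 breaks. In the product C7-C1 rises to a double bond, and C6-N2 drops to a single bond. At the transition state the reacting atoms form a ring of six atoms.

What we change is the remaining group on C6: methyl in `[H]/N=C(\C)N`, hydrogen in `[H]/N=C/N`. The change therefore sits directly on an atom that gains a bond, the one that receives H1.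

A forecaster who saw only the drawings reasoned about this group in two ways. The forecaster thought that a methyl group on C6 would feed electron density into the carbon-nitrogen double bond and stabilise that reactant. It reasoned that C6 would then be a poorer acceptor for H1, which it pictured as hydride-like. The forecaster argued that the reduction would lose driving force, and that this loss should appear in the barrier. It also expected the methyl group to get in the way of the amine fragment as C6 pyramidalises. Both effects were expected to push the same way, in favour of the hydrogen member.

Before any energy goes on the board, the convention: what follows is electronic energy at B3LYP-D3/TZVP in the gas phase wherever nothing else is named, with each barrier counted from the separate reactants, each as the data set optimised it on its own. The energies are the RGD1 data set's own, at B3LYP-D3/TZVP; the set assigned each saddle point to its reaction with a trained classifier and reports no path followed from any of them at a DFT level; bond orders and charges are ours, at B3LYP-D3(BJ)/def2-SVP on the data set's geometries.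

On which member comes out below the other: the blind forecast that the hydrogen member would have the lower barrier holds: the barrier in electronic energy at B3LYP-D3/TZVP in the gas phase (above the separate reactants, each as the data set optimised it on its own) for the methyl member, 55.2 kcal/mol, is higher than that for the hydrogen member, 52.7 kcal/mol. The blind forecast of 2.5 kcal/mol for the gap by which the hydrogen member would lie below the other, both barriers taken in electronic energy at B3LYP-D3/TZVP in the gas phase (above the separate reactants, each as the data set optimised it on its own), came out exactly right, which counts as a hit. As a plain difference for our board, the barrier in electronic energy at B3LYP-D3/TZVP in the gas phase (above the separate reactants, each as the data set optimised it on its own) of the methyl member lies 2.5 kcal/mol above that of the hydrogen member.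

Now we look at each saddle point in turn, and for that we need definitions: charges are IAO charges and bond orders are Wiberg bond orders in the IAO basis, at B3LYP-D3(BJ)/def2-SVP on the data set's geometries. The changed group stands on C6. The bond to ask about at once is C6-H1, set against its partner at nitrogen: at the transition state of the methyl member, N2-H7 is further along than C6-H1, and N2-H7 is further along than C6-H1 at the transition state of the hydrogen member. Next come the two breaking bonds of the amine: at the transition state of the methyl member, H7-C7 is further along than H1-C1, and at the transition state of the hydrogen member, H7-C7 is further along than H1-C1. For the position of the saddle point, the transition state is central in both members. Setting the members side by side, the calculation finds that the two members are about the same in the share of its change in bond order that C6-H1 has made, the share of its change in bond order that N2-H7 has made, the share of its change in bond order that H1-C1 has made, the share of its change in bond order that H7-C7 has made, the charge on H1, the charge on C1, the charge on C7, the charge on H7 and the charge on N2, all at the transition state. The atom left out of that list is C6 itself: the charge on C6 at the transition state of the hydrogen member, 0.05 e, is more negative than that at the transition state of the methyl member, 0.20 e. Finally, for the energy of the product side, the reaction energy in electronic energy at B3LYP-D3/TZVP in the gas phase (between the molecules of the two sides, each as the data set optimised it on its own) for the methyl member, 12.4 kcal/mol, is higher than that for the hydrogen member, 9.5 kcal/mol.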